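`COC(=O)[C:2]1=[C:9](c2ccc(C#N)cc2)[C@H:3]2O[C@@H:6]1[CH:8]=[CH:1]2`

Exam question: when the bicyclic ester below loses its two-carbon bridge, which bonds change, where does the transition state lie, and how high is the barrier?

The bonds to be broken are C3-C1 and C6-C8, and no new bond has to be made, as the labelled reaction shows: `COC(=O)[C:2]1=[C:9](c2ccc(C#N)cc2)[C@H:3]2O[C@@H:6]1[CH:8]=[CH:1]2>>COC(=O)[c:2]1[c:9](-c2ccc(C#N)cc2)[cH:3]o[cH:6]1.[CH:1]#[CH:8]`. Read the reactant atom by atom. C3 and C6 are the two bridgehead carbons, and the bridging oxygen links them. C1 and C8 make up the alkene bridge, joined by a double bond, with C1 on C3 and C8 on C6. C2 and C9 make up the other carbon bridge, also joined by a double bond, with C9 on C3 and C2 on C6. C2 carries the methyl ester group, C9 carries the para-cyanophenyl group, and C3, C6, C1 and C8 each carry one hydrogen.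

Once the two bonds are cut, C1 and C8 leave as the alkyne `[CH:1]#[CH:8]`, with C8-C1 as its triple bond. The remaining atoms, C2, C9, C3, C6 and the oxygen, are the ring atoms of the furan `COC(=O)[c:2]1[cH:6]o[cH:3][c:9]1-c1ccc(C#N)cc1`, where C3-C9 and C2-C6 gain double-bond character and C9-C2 gives up its drawn double bond. The step drawn here, read from left to right, is a retro-Diels-Alder loss of an alkyne from a 7-oxanorbornadiene to a furan.

The level is B3LYP-D3(BJ)/def2-SVP in the gas phase and the energies are given in electronic energy, unless something else is named; a barrier is counted from the minimum at the reactant end of the path. The bond orders are of Wiberg's kind, in the IAO basis.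

Now follow the two breaking bonds along the path from its reactant end. Do C3-C1 and C6-C8 change together or one after the other? C3-C1 reaches half of its change at 43% of the stretch of the path in which the bonds change, and C6-C8 reaches half of its change at 48% of that stretch. What do the distances C3-C1 and C6-C8 look like near the saddle point? At 51% of the stretch of the path in which the bonds change the electronic energy at B3LYP-D3(BJ)/def2-SVP in the gas phase is 37.5 kcal/mol above the minimum at the reactant end of the path, with C3-C1 at 2.20 Å (bond order 0.38), C6-C8 at 2.07 Å (0.44). Where does the transition state lie? The transition state lies at 52% of the stretch of the path in which the bonds change, and judged by how far the bond changes have come, the transition state is central. What shape does the path take? The path has a single stage. How high is the barrier? The calculation gives a barrier of 37.5 kcal/mol in electronic energy above the minimum at the reactant end of the path at B3LYP-D3(BJ)/def2-SVP in the gas phase. Beside that figure stands a barrier of 41.4 kcal/mol in electronic energy above the minimum at the reactant end of the path at ωB97M-V/def2-TZVP//B3LYP-D3(BJ)/def2-SVP in the gas phase.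

What remains of C3-C1 and C6-C8 further along the stretch? At 73% of the stretch of the path in which the bonds change the electronic energy at B3LYP-D3(BJ)/def2-SVP in the gas phase is 31.9 kcal/mol above the minimum at the reactant end of the path, with C3-C1 at 2.41 Å (bond order 0.15), C6-C8 at 2.31 Å (0.17). At 73% of that stretch the path is not yet at its end: the energy there lies 20.8 kcal/mol above the minimum at the product end of the path. The step shows an 11.1 kcal/mol reaction energy in electronic energy between the minima at the two ends of the path at B3LYP-D3(BJ)/def2-SVP in the gas phase.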